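`CC(C)(C)O[C@:2]1(C)[CH:6]=[CH:9][C:8]1=O`

Let us put the molecule on the board and read what is drawn. C2 is a ring carbon that carries a methyl group and a tert-butoxy group, with the oxygen bonded straight to C2. One ring neighbour of C2 is C8, the carbonyl carbon. The other is C6, which is doubly bonded to C9, and C9 is bonded to C8. The ring in the reactant has four members.

Here is the step in full: `CC(C)(C)O[C@:2]1(C)[CH:6]=[CH:9][C:8]1=O>>CC(C)(C)O/[C:2](C)=[CH:6]\[CH:9]=[C:8]=O`. The step drawn here, read from left to right, is an electrocyclic ring opening of a cyclobutenone to a vinylketene. On the right the ring is open: C8-C2 breaks, and no bond forms. C6-C2 rises to a double bond, C9-C6 drops to a single bond, and C8-C9 rises to a double bond. C8 ends up as the central carbon of the ketene, still carrying its oxygen. In the drawing on the right, the tert-butoxy oxygen and C9 stand on the same side of C6-C2.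

The forecaster reasoned that the tert-butoxy group would rotate inward and that the methyl group would rotate outward. It thought this the electronically less comfortable sense of rotation. The forecaster argued that the oxygen lone pair would interact unfavorably with the filled orbital of the breaking bond near the transition state. It expected a barrier above that of the outward path. The transition state should lie near the middle of the path, with the termini partly rotated. The forecaster reasoned that the pi shift would be continuous with the breaking of the single bond. That should give a single concerted stage through one transition state.

Now we walk the path from the reactant end. What follows is electronic energy at B3LYP-D3(BJ)/def2-SVP in the gas phase wherever nothing else is named, with each barrier counted from the minimum at the reactant end of the path. The bond orders are of Wiberg's kind, in the IAO basis. We stop on the way and look at C8-C2: 50% into the stretch of the path in which the bonds change, the electronic energy at B3LYP-D3(BJ)/def2-SVP in the gas phase stands at 29.0 kcal/mol above the minimum at the reactant end of the path; C8-C2 is 2.04 Å long (bond order 0.48).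

Where does the transition state lie? The transition state lies at 56% of the stretch of the path in which the bonds change.

How high is that saddle point? The climb to it comes out as a 33.4 kcal/mol barrier in electronic energy above the minimum at the reactant end of the path at ωB97M-V/def2-TZVP//B3LYP-D3(BJ)/def2-SVP in the gas phase. Beside it we write a 29.6 kcal/mol barrier in electronic energy above the minimum at the reactant end of the path at B3LYP-D3(BJ)/def2-SVP in the gas phase. The blind forecast of 33.0 kcal/mol for the barrier in electronic energy above the minimum at the reactant end of the path at B3LYP-D3(BJ)/def2-SVP in the gas phase was 3.4 kcal/mol too high. Next, the position of the saddle point: the blind forecast that the transition state would be central holds: judged by how far the bond change has come at the transition state, 58% (under 40% early, over 60% late), the transition state is central; the per cent of the stretch says where it lies on the way, which is another measure. The blind forecast that the path would run in one stage holds: the path runs in one stage.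

Back to C8-C2: 77% into the stretch of the path in which the bonds change, the electronic energy at B3LYP-D3(BJ)/def2-SVP in the gas phase stands at 24.7 kcal/mol above the minimum at the reactant end of the path; C8-C2 is 2.25 Å long (bond order 0.21). At 77% of that stretch the path is not yet at its end: the energy there lies 39.9 kcal/mol above the minimum at the product end of the path. The calculation gives a -15.2 kcal/mol reaction energy in electronic energy between the minima at the two ends of the path at B3LYP-D3(BJ)/def2-SVP in the gas phase.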